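`C[C:5](C)([C:7]#[CH:9])[O:1][S@:3](=O)c1cccc(F)c1`

C9-S3 has to be made and C5-O1 has to be broken in `C[C:5](C)([C:7]#[CH:9])[O:1][S@:3](=O)c1cccc(F)c1>>C[C:5](C)=[C:7]=[CH:9][S:3](=O)(c1cccc(F)c1)=[O:1]`. As drawn, from left to right, this step is a [2,3] rearrangement of a propargyl sulfinate to an allenyl sulfone. In the reactant, O1 links the sulfur atom S3 to the tertiary carbon C5. C5 bears two methyl groups, O1 and the alkyne carbon C7, and C7 is triply bonded to the terminal carbon C9, which carries one hydrogen. S3 is a stereocentre as drawn: it bears O1, a doubly bonded oxygen and a benzene ring with fluorine meta to the sulfur. C9 and S3 are connected through the chain of C7, C5 and O1, so the new bond joins the two ends of that chain. At the saddle point the reacting atoms O1, S3, C9, C7 and C5 form a ring of five atoms. What is new in the product is a sulfone and an allene. O1-S3 rises to a double bond, which gives S3 two doubly bonded oxygens, and the sulfur now bears C9 as well as the benzene ring. C7-C5 rises to a double bond, while C9-C7 drops from a triple to a double bond. C7 is the central allene carbon, C5 is its end with the two methyl groups, and C9 is its end with the hydrogen and the sulfone group. Barriers from the reactant at its lowest located minimum, in electronic energy, in the gas phase, on geometries optimised at B3LYP-D3(BJ)/def2-SVP. This step's barrier is 29.9 kcal/mol at B3LYP-D3(BJ)/def2-SVP and 30.5 kcal/mol at ωB97M-V/def2-TZVP: it moves by +0.6 kcal/mol. That move has a median of -4.6 kcal/mol in its class (85 steps computed alike) and runs from -6.4 kcal/mol to +0.5 kcal/mol in eight of ten: this step lies over the upper end of that span. The steps scatter around the class's median move, -4.6 kcal/mol, by more than its size, so mind the allowance first; the class's median added to the barrier at B3LYP-D3(BJ)/def2-SVP estimates the barrier at ωB97M-V/def2-TZVP for a next step computed alike, 5.1 kcal/mol being the allowance: no fewer than eight of ten counted steps lay within the allowance. With no median added, this step's two barriers, 29.9 kcal/mol and 30.5 kcal/mol, are 0.6 kcal/mol apart; the class's median added gives a sum of 25.3 kcal/mol, 5.2 kcal/mol away: outside the allowance; for this one step adding the median widens the miss. None of the 85 steps counted is this step.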